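Bonds to make and break in `C[C:4]#[N+:8][N-:6][C:3](C(F)F)=[CH2:9]>>C[C:4]1=[N:8][N:6]=[C:3](C(F)F)[CH2:9]1`: C4-C9 forms, and the other changes are changes of bond order along the chain.

The step drawn here, read from left to right, is a 1,5-electrocyclisation of an N-vinyl nitrile imine.

No bond breaks outright in this step, and no atom leaves. Reactant and product hold the same atoms, so the step is an isomerisation. The reactant `[CH2:9]=[C:3]([N-:6][N+:8]#[C:4]C)C(F)F` is an open chain with C4, N8, N6, C3 and C9 linked in that sequence. C4 carries a methyl group and is drawn with a triple bond to N8. N8 bears the formal plus charge, and its neighbour N6 bears the formal minus charge. N6 has a single bond to C3. C3 carries a difluoromethyl group, whose carbon holds two fluorines and one hydrogen, and has a double bond to C9. C9 is a methylene end with two hydrogens. Neither the methyl group nor the difluoromethyl group has a bond among those that change.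

C4 and C9 are the two ends of the chain, and C4-C9 is the new bond that closes it. C4-N8 drops from a triple to a double bond. N6-C3 rises to a double bond. C3-C9 drops to a single bond. N6 and N8 are joined by a line drawn single on both sides.

The product `C[C:4]1=[N:8][N:6]=[C:3](C(F)F)[CH2:9]1` is a neutral five-membered ring of three carbons and two neighbouring nitrogens. The methyl group is on C4, the difluoromethyl group is on C3, and C9 is now a ring methylene bonded to both.

Barriers from the reactant at its lowest located minimum, in electronic energy, in the gas phase, on geometries optimised at B3LYP-D3(BJ)/def2-SVP.

This step's barrier is 18.6 kcal/mol at B3LYP-D3(BJ)/def2-SVP and 17.1 kcal/mol at B3LYP-D3(BJ)/def2-TZVP: it moves by -1.5 kcal/mol.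

The 99 steps of its class computed alike show -1.2 kcal/mol in the median for that change, eight of ten between -1.5 kcal/mol and -0.8 kcal/mol: this step lies at the lower edge of that span.

The barrier at B3LYP-D3(BJ)/def2-SVP with the class's median added came within 0.4 kcal/mol of the barrier at B3LYP-D3(BJ)/def2-TZVP in eight of ten or more of these steps: allow for as much on a next step of the class.

This step's own sum, 17.4 kcal/mol, misses its barrier at B3LYP-D3(BJ)/def2-TZVP by 0.3 kcal/mol: within the allowance; with nothing added the two barriers lie 1.5 kcal/mol apart; this step is itself among the 99 steps counted.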